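In `C[C:2](C)([S@+:8](c1ccncc1)[CH2-:3])[CH3:5]>>c1cc([S:8][CH3:3])ccn1.C[C:2](C)=[CH2:5]`, the bond to be made is H5-C3 and the bonds to be broken are H5-C5 and C2-S8. As drawn, from left to right, this step is an alpha',beta elimination of a free sulfonium ylide over five centres, the ylide carbon taking the beta hydrogen, giving an alkene and a sulfide. The left side is a single molecule, `[CH2-:3][S@@+:8](c1ccncc1)[C:2](C)(C)[CH3:5]`. Its sulfur atom, S8, bears the formal positive charge and is bonded to three carbons: C2, C3 and the ring carbon opposite the nitrogen of a pyridine ring. C3 is a methylene end with the formal negative charge. C2 carries two methyl groups besides S8 and C5, and C5 is a methyl carbon with H5 as one of its three hydrogens. S8 is drawn with a defined configuration. The five centres are C3, S8, C2, C5 and H5. The right side is two neutral molecules. One is the sulfide `[CH3:3][S:8]c1ccncc1`, methyl pyridyl sulfide, in which S8 is bonded to the ring carbon and to C3. H5 passes from C5 to C3, and C3 becomes a methyl carbon. The other is the alkene `[CH2:5]=[C:2](C)C`, isobutene, in which C5-C2 rises to a double bond and C5 is a methylene end. The energies are electronic, in the gas phase; by reaction energy is meant the difference between the separate, relaxed molecules of the two sides; the two levels differ in how the energy is computed, not in the structures: the geometries are those of B3LYP-D3(BJ)/def2-SVP. This step's reaction energy reads -34.6 kcal/mol at B3LYP-D3(BJ)/def2-SVP and -31.8 kcal/mol at ωB97M-V/def2-TZVP; that is a shift of +2.8 kcal/mol. Over 62 counted steps of this class, the median shift is +2.9 kcal/mol, with eight of ten between +0.6 kcal/mol and +4.4 kcal/mol; this step is among those counted and lies inside that span. With a further step of this class in hand, its reaction energy at B3LYP-D3(BJ)/def2-SVP plus 2.9 kcal/mol stands for the one at ωB97M-V/def2-TZVP; 2.3 kcal/mol is the margin, as far as that span reaches from the median; the margin is on the shift between the two levels alone, not on how accurate either level is; 2.3 kcal/mol of margin on a median of 2.9 kcal/mol is more than half: what carries to a further step is the direction of the shift more than its size. On this step: -34.6 kcal/mol plus 2.9 kcal/mol gives -31.7 kcal/mol, where ωB97M-V/def2-TZVP gives -31.8 kcal/mol; the difference, 0.1 kcal/mol, is inside the margin; without the median shift the two values lie 2.8 kcal/mol apart.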